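Dimethoxyboryl member: `O=c1o[cH:5][c:9](C(F)(F)F)[cH:6][cH:3]1.COB(OC)[C:8]#[CH:2]>>COB(OC)[C:8]1=[CH:2][C@@H:3]2C(=O)O[C@H:5]1[C:9](C(F)(F)F)=[CH:6]2`

Hydrogen member: `O=c1o[cH:5][c:9](C(F)(F)F)[cH:6][cH:3]1.[CH:2]#[CH:8]>>O=C1O[C@@H:5]2[C:9](C(F)(F)F)=[CH:6][C@H:3]1[CH:2]=[CH:8]2`

Taken from left to right as drawn, the one reaction is a Diels-Alder reaction of a 2-pyrone with an alkyne and so is the other.

One change separates the two: C8 of the alkyne carries a dimethoxyboryl group in the dimethoxyboryl member and a hydrogen atom in the hydrogen member. Left-hand side of each: the pyrone, a six-membered ring of the ring oxygen, the carbonyl carbon, C3, C6, C9 and C5, with a trifluoromethyl group on C9, plus the alkyne C2-C8. Right-hand side of each: one bicyclic lactone. New bonds: C3-C2 and C5-C8 form. No connection between atoms is gone. C3-C6 drops to a single bond, C9-C5 drops to a single bond, and C6-C9 rises to a double bond. C2-C8, a triple bond on the left, is a double bond on the right. C3 and C5 are bridgeheads in the product, joined by three two-atom bridges: C2 and C8, C6 and C9, the carbonyl carbon and the ring oxygen. The changed group stands directly on C8 on both sides. That is an atom whose bonds change: on the left it is one end of the triple bond, and on the right it holds the new bond to C5 and the double bond to C2. On the right-hand side, C2 and C5 are each one bond from C8.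

The four numbers rest on the structures optimised at B3LYP-D3(BJ)/def2-SVP; either member's reaction energy is a difference between the separate, relaxed molecules of the two sides: right-hand side less left-hand side; which member has the lower, that is the more negative, reaction energy is said only for differences above 1.0 kcal/mol; the reaction energies compared are electronic ones, for the gas phase.

The dimethoxyboryl member has a reaction energy of -26.8 kcal/mol at B3LYP/def2-SVP, the hydrogen member one of -33.5 kcal/mol: a difference of 6.7 kcal/mol, and the hydrogen member lies lower.

At B3LYP-D3(BJ)/def2-SVP the dimethoxyboryl member shows a reaction energy of -35.6 kcal/mol, the hydrogen member one of -39.7 kcal/mol; the hydrogen member's reaction energy is the lower of the two, by 4.1 kcal/mol.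

Run the hydrogen member's reaction forwards and the dimethoxyboryl member's backwards, on paper: the energy of that exchange is the hydrogen member's reaction energy less the dimethoxyboryl member's.

The step from B3LYP/def2-SVP to B3LYP-D3(BJ)/def2-SVP changes the reaction energy of the dimethoxyboryl member by -8.8 kcal/mol and that of the hydrogen member by -6.2 kcal/mol; that takes the difference from -6.7 kcal/mol to -4.1 kcal/mol: a change of 2.6 kcal/mol.

Within the class (533 counted pairs from 315 reactions), one reaction energy shifts by 8.9 kcal/mol and a pair's difference by 1.1 kcal/mol (median sizes); in eight pairs out of ten the difference changes by 2.3 kcal/mol at most; ranking is possible at B3LYP/def2-SVP for 419 pairs: at B3LYP-D3(BJ)/def2-SVP the ranking comes out the same in 364, opposite in 4, too close to call in 51; this pair was itself counted.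

If the pair is a new one of this class, the difference at B3LYP/def2-SVP serves as the estimate at B3LYP-D3(BJ)/def2-SVP, to within 2.3 kcal/mol eight times out of ten; in 364 of the 419 ranked pairs the lower member stays the same; single reaction energies are shifted at least twice as much, 8.9 kcal/mol against 1.1 kcal/mol in the median; agreement between the two settings is counted; the accuracy of either level is a separate matter.

The rule, applied to this pair, misses by 2.6 kcal/mol, outside the 2.3 kcal/mol allowed; the ranking is the same both times: the hydrogen member lies lower at B3LYP/def2-SVP and at B3LYP-D3(BJ)/def2-SVP.

How often such an estimate holds was counted on some computed cases of the class; for further cases it may hold less often.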